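Which bonds have to be made and broken in `Cc1cc(Oc2ccccc2)c[c:7]([N:8]=[N+:1]=[N-:5])[n:3]1>>Cc1cc(Oc2ccccc2)c[c:7]2[n:8][n:1][n:5][n:3]12`, and what barrier does this step have?

The step drawn here, read from left to right, is an azide-tetrazole ring closure.

Start with the bond to be made: N3-N5 forms, joining the ring nitrogen N3 to N5, the terminal nitrogen of the azide group. As for bonds to be broken, no atom loses a neighbour in the drawing, so no bond breaks. Three further bonds belong to the account. C7-N8, a single bond in the reactant, gains double-bond character, while N1-N8, a double bond in the reactant, drops to a single bond in the product's Kekulé form. N1-N5 is drawn double in the reactant and is a bond of the new ring in the product.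

Now the atoms around those bonds. The reactant is a pyridine carrying three groups. C7 is a ring carbon bonded to N3, and it holds the azide group through N8. Along that chain, N8 is bonded to the central N1, which bears a formal positive charge, and N1 is bonded to N5, which bears a formal negative charge. N3 carries no group of its own, and its two ring neighbours are C7 and the carbon bearing the methyl group. The phenoxy group stands on the ring carbon opposite N3.

What is new in the product is a five-membered tetrazole ring of C7, N8, N1, N5 and N3, fused to the six-membered ring through C7 and N3. N3 now bears three bonds, and the drawing has no formal charges.

The geometries come from B3LYP-D3(BJ)/def2-SVP; the barriers, electronic energies in the gas phase, count from the reactant at its lowest located minimum. The barrier of this step: 22.7 kcal/mol at M06-2X/def2-TZVP; 19.2 kcal/mol at ωB97M-V/def2-TZVP; the move, -3.5 kcal/mol. That move has a median of -3.4 kcal/mol in its class (430 steps computed alike) and runs from -3.6 kcal/mol to -2.9 kcal/mol in eight of ten: this step lies inside that span. Take what M06-2X/def2-TZVP gives for the barrier of a next step computed alike, add the class's median, and the result estimates the ωB97M-V/def2-TZVP barrier within an allowance of 0.5 kcal/mol: of the steps counted, eight of ten or more bear that out. The bare distance between this step's two barriers is 3.5 kcal/mol; after the median is added the sum, 19.3 kcal/mol, stands 0.1 kcal/mol away, within the allowance. The 430 steps counted do not include this step.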